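Study note on one step: `CC[C:7](=O)[O:2]/[C:4](C)=[CH:9]\[C:6](C(F)(F)F)=[O:1]>>CC[C:7](=O)[O:1]/[C:6](C(F)(F)F)=[CH:9]\[C:4](C)=[O:2]`.

The forecaster pictured the propanoyl group crossing from O2 to O1 with a tetrahedral C7 bound partly to both oxygens. As drawn, from left to right, this step is a 1,5-shift of an acyl group between the two oxygens of an enol ester of a 1,3-dicarbonyl compound.

Reading the drawing slowly, for my own later use. C7 is the carbonyl carbon of the propanoyl group. In the reactant it is bonded to O2, and O2 is bonded to C4, which carries the methyl group. C4 is double-bonded to C9, C9 is bonded to C6, and C6 carries the trifluoromethyl group and the carbonyl oxygen O1. O1-C7 forms and O2-C7 breaks. Along the backbone, C6-C9 rises to a double bond and C4-O2 rises to a double bond, while O1-C6 drops to a single bond and C9-C4 drops to a single bond. The product has the ester oxygen on the carbon with the trifluoromethyl group and a methyl ketone at C4.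

Three questions are open: how high the climb is, how long the two partial bonds are, and where on the path the transition state lies.

The forecaster reasoned that a ketone carbonyl next to the trifluoromethyl group would be electron-poor and destabilized. Placing that group on an enol carbon bearing the ester oxygen should be comfortable, and the methyl ketone on the product side should be the happier carbonyl. The forecaster concluded that the product would be the more stable end and that the step would run downhill. The forecaster inferred an early transition state with O2-C7 stretched only modestly and O1-C7 still long. O1 should also be a weak nucleophile toward C7, so the approach would have to be close before bonding commits. The barrier should come mainly from bending C7 toward O1 and from forcing O2 out of conjugation with the C7 carbonyl. For the partial bonds to C7 the forecaster expected the forming one to be longer than the breaking one.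

Now the calculation, and the height of the climb comes up for answer. Barriers are counted from the minimum at the reactant end of the path; unless something else is named they are given in free energy (low modes after Grimme, 1 atm), in the gas phase, at ωB97M-V/def2-TZVP//B3LYP-D3(BJ)/def2-SVP. The calculation gives a barrier of 15.9 kcal/mol in free energy (low modes after Grimme, 1 atm) above the minimum at the reactant end of the path at ωB97M-V/def2-TZVP//B3LYP-D3(BJ)/def2-SVP in the gas phase. The blind forecast of 27.0 kcal/mol for the barrier in free energy (low modes after Grimme, 1 atm) above the minimum at the reactant end of the path at ωB97M-V/def2-TZVP//B3LYP-D3(BJ)/def2-SVP in the gas phase came out 11.1 kcal/mol too high. For the overall step there is a reaction energy in free energy (low modes after Grimme, 1 atm) between the minima at the two ends of the path at ωB97M-V/def2-TZVP//B3LYP-D3(BJ)/def2-SVP in the gas phase that comes to 1.1 kcal/mol.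

On to the saddle point itself, which has a single imaginary frequency of 353i cm-1. Along the path the bonds change in one stage.

Next, the bond that breaks. The path opens with O2-C7 at 1.40 Å at the reactant end of the path. The optimised structure of the transition state has O2-C7 at 1.81 Å at the transition state. The forecast of 1.85 Å for O2-C7 came out 0.04 Å too long, which counts as a hit.

Then the bond that forms, where the same structure has O1-C7 at 1.78 Å. The forecast of 2.05 Å for O1-C7 came out 0.27 Å too long. The path closes with O1-C7 at 1.40 Å at the product end of the path. Back at the saddle point, O1-C7 at the transition state, 1.78 Å, and O2-C7, 1.81 Å, are about the same.

One more convention for my notes: the bond orders are of Wiberg's kind, in the IAO basis and the charges are IAO charges, at B3LYP-D3(BJ)/def2-SVP. Charges next, each atom at both places. For the oxygen that lets go, the path opens with O2 with a charge of -0.33 e at the reactant end of the path, and the transition state has O2 with a charge of -0.39 e at the transition state. For the oxygen that binds, the path opens with O1 with a charge of -0.39 e at the reactant end of the path, and the transition state has O1 with a charge of -0.39 e at the transition state. For the acyl carbon, the path opens with C7 with a charge of 0.54 e at the reactant end of the path, and the transition state has C7 with a charge of 0.55 e at the transition state.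

Now the bonds at the transition state. The two bonds at C7 appear as O1-C7 with a bond order of 0.43 and O2-C7 with a bond order of 0.41. The two bonds gaining double-bond character appear as C6-C9 with a bond order of 1.42 and C4-O2 with a bond order of 1.47. The two bonds giving it up appear as O1-C6 with a bond order of 1.40 and C9-C4 with a bond order of 1.28.

Where on the path does that put the structure? O1-C7 has made 45% of its change in bond order, and O2-C7 has made 57% of its change in bond order. On average the two forming and breaking bonds stand at 51% of their change in bond order. The blind forecast that the transition state would be early does not hold: the transition state is central.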